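The bonds to track in `C[C@:3]1(c2ccccn2)[CH2:8][C:6](=O)[O:1]1>>C[C:3](c1ccccn1)=[CH2:8].O=[C:6]=[O:1]` are C8-C6 and C3-O1, and both break. As drawn, from left to right, this step is a loss of carbon dioxide from a beta-lactone ([2+2] cycloreversion to an alkene). No bond forms here between atoms that were apart in the reactant. The reactant is a lactone whose four-membered ring runs C3, C8, C6, O1 and back to C3. C3 is a stereocentre: besides its ring partners C8 and O1 it carries a methyl group and a pyridine ring, attached through the pyridine carbon next to the ring nitrogen. C8 is a methylene with two hydrogens. C6 is the carbonyl carbon, bonded to its exocyclic oxygen and to the ring oxygen O1. The ring comes apart into two molecules. One holds C3 and C8: C8-C3 rises to a double bond, which makes C8 a terminal methylene of an alkene. C3 has three neighbours in that alkene and is a stereocentre no longer. The other molecule holds C6 and O1: O1-C6 rises to a double bond, and C6 ends up as the central carbon of carbon dioxide. The zero of every barrier is the reactant at its lowest located minimum; barriers are told in electronic energy, at B3LYP-D3(BJ)/def2-SVP; the geometries are those optimised in the gas phase, and a solvent model enters by single-point energies on them. For this step a barrier of 32.5 kcal/mol in the gas phase stands beside one of 26.8 kcal/mol in a conductor-like polarizable continuum model of acetonitrile: the change of medium shifts the barrier by -5.7 kcal/mol. In the class as counted, 172 steps, this change of medium moves the barrier by -4.1 kcal/mol in the median; -6.8 kcal/mol to -0.6 kcal/mol covers eight of ten steps; this step, itself counted, lies within that span. Should a further step of the class come up, take 4.1 kcal/mol off the value in the gas phase, and the result estimates that step's barrier in the conductor-like model of acetonitrile; the margin that goes with the estimate is 3.5 kcal/mol, the farthest that the span runs from its median; the margin is on the shift alone, not on how true the continuum model is; with 3.5 kcal/mol of margin on 4.1 kcal/mol, eight cases of ten share the sign of the shift, while its size runs from -6.8 kcal/mol to -0.6 kcal/mol. This step's barrier by the rule is 32.5 kcal/mol less 4.1 kcal/mol, which is 28.4 kcal/mol, and the calculation in the conductor-like model of acetonitrile has 26.8 kcal/mol, so that 1.6 kcal/mol lies between the two, inside the margin; without the 4.1 kcal/mol of the rule the gap is 5.7 kcal/mol.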